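A: The problem as set: `N[C:5](=[N:8][CH:7]=O)[NH2:6]>>N[C:5]#[N:8].O=[CH:7][NH2:6]` is taken as one step. How high is the barrier above the reactant, and where between reactant and products does the transition state stand?

The RGD1 data set gives the saddle point and the energies: electronic energies at B3LYP-D3/TZVP in the gas phase, each side as the set optimised it, each molecule on its own. Ours, on the set's geometries, are the bond orders (Wiberg, IAO basis) and the IAO charges, at B3LYP-D3(BJ)/def2-SVP. The set assigned the saddle point to this reaction with a trained classifier, and it reports no path followed from it at a DFT level.

B: Which bonds change in the drawings?

A: N6-C7 forms, while C7-N8 breaks and C5-N6 breaks. The formyl carbon C7 sits on N8 in the reactant and on N6 in the product. The reacting atoms C5, N6, C7 and N8 form a ring of four atoms at the transition state.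

B: What would one say from the structures alone?

A: The forecaster reasoned that a four-membered ring gives poor overlap and that the conjugation of the reactant has to be given up. It reasoned that this should make the climb costly. The forecaster argued that N6 would turn ammonium-like on bonding to C7, so that C5-N6 should be stretched a good deal. The forecaster thought the formyl carbon could keep both nitrogens in a tetrahedral-like arrangement, so that C7-N8 should be stretched by a smaller amount.

B: Now the energies.

A: The calculation finds a 73.0 kcal/mol barrier above the reactant. The blind forecast of 66.0 kcal/mol for the barrier was 7.0 kcal/mol too low. The two products come with a reaction energy of 22.0 kcal/mol. The way back has a 51.0 kcal/mol reverse barrier above the separate products.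

B: And the geometry of the ring?

A: The optimised saddle point has N6-C7 at 1.58 Å and C7-N8 at 2.04 Å and C5-N6 at 1.69 Å at the transition state. For the bond to N8: the forecast of 1.75 Å for C7-N8 was 0.29 Å too short. The forecast of 1.90 Å for C5-N6 was 0.21 Å too long.

B: How much of the change in bond order is made there?

A: The three forming and breaking bonds have made 63% of their change in bond order on average, and this is a late transition state.

Answer: a barrier of 73.0 kcal/mol above the reactant at B3LYP-D3/TZVP; a late transition state.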